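`C[C:6]([CH2:2][O:3][CH:5]=[CH2:7])=[CH2:8]>>C[C:6](=[CH2:2])[CH2:8][CH2:7][CH:5]=[O:3]`

`COC(=O)[C:6]([CH2:2][O:3][CH:5]=[CH2:7])=[CH2:8]>>COC(=O)[C:6](=[CH2:2])[CH2:8][CH2:7][CH:5]=[O:3]`

The two reactions shown share their class: either one, taken from left to right as drawn, is a Claisen-type [3,3]-sigmatropic rearrangement of an allyl vinyl or allyl aryl ether, sulfide or amine.

The methyl member and the methoxycarbonyl member have the same six labelled atoms, joined in the same way, on the left-hand side: O3 links a vinyl unit, C5 and C7, to an allyl unit, C2, C6 and C8, with C7 and C8 as the methylene ends. Each left-hand side is an allyl vinyl ether. Each right-hand side is an aldehyde with C5 as its carbonyl carbon, bearing a chain of C7, C8 and C6 that ends in a double bond from C6 to the methylene C2. In both reactions the right-hand side has a new C7-C8 bond, and O3-C2 is lost. C5-O3 rises to a double bond, C2-C6 rises to a double bond, C7-C5 drops to a single bond, and C6-C8 drops to a single bond. The group that is changed is the substituent on C6: a methyl group in the methyl member, a methoxycarbonyl group in the methoxycarbonyl member. It stands on C6 on both sides. C6 is itself an atom whose bonds change, and it is next to C8 and C2, the atoms of the new bond and the lost one.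

Lower means more negative or less positive, and a lower member is named only where the two differ by more than 1.0 kcal/mol; gas phase and electronic energy are common to the four reaction energies; either member's reaction energy is a difference between the reactant and the product, each at its lowest located minimum: right-hand side less left-hand side; at neither level is a structure relaxed again: reactants and products stand as optimised at B3LYP-D3(BJ)/def2-SVP.

The methyl member has a reaction energy of -14.6 kcal/mol at M06-2X/def2-TZVP, the methoxycarbonyl member one of -15.7 kcal/mol: the methoxycarbonyl member is lower in reaction energy by 1.1 kcal/mol.

The methyl member's reaction energy at ωB97M-V/def2-TZVP amounts to -17.0 kcal/mol, the methoxycarbonyl member's to -18.2 kcal/mol; the two differ by 1.2 kcal/mol, with the methoxycarbonyl member the lower.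

The difference, the methoxycarbonyl member's reaction energy less the methyl member's, is what a formal exchange would cost or give: the methoxycarbonyl member's reaction forwards together with the methyl member's backwards.

The methyl member's reaction energy shifts by -2.4 kcal/mol between M06-2X/def2-TZVP and ωB97M-V/def2-TZVP; the methoxycarbonyl member's shifts by -2.5 kcal/mol; the difference between the two changes by 0.1 kcal/mol, from -1.1 kcal/mol to -1.2 kcal/mol.

In this class, where 1,459 pairs of 1,490 reactions are counted, 0.3 kcal/mol is the median size of a difference's change, 2.6 kcal/mol that of a reaction energy's shift; in eight pairs out of ten the change is 0.5 kcal/mol or less; of 1,037 pairs with a lower member at M06-2X/def2-TZVP, that member is still the lower at ωB97M-V/def2-TZVP in 982, the other one in none, and the call is too close in 55; that count includes this pair.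

For a pair of the class that was not counted, the difference at M06-2X/def2-TZVP serves as the estimate at ωB97M-V/def2-TZVP, to within 0.5 kcal/mol eight times out of ten; in 982 of the 1,037 ranked pairs the lower member stays the same; one reaction energy alone shifts by 2.6 kcal/mol in the median, at least double the 0.3 kcal/mol of a difference; what is measured is the change of level, not the error of either level.

In this pair the difference changes by 0.1 kcal/mol, within the rule's 0.5 kcal/mol; and the methoxycarbonyl member keeps the lower reaction energy from M06-2X/def2-TZVP to ωB97M-V/def2-TZVP.

How often such an estimate holds was counted on some computed cases of the class; for further cases it may hold less often.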